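Which bonds form and which break in each of these two reactions? The first reaction is drawn as `C[CH:10]([O:3][NH2:8])[C:6](N)=O>>[H]/[N:8]=[O+:3]/[CH-:10]C.N[CH:6]=O`. One bond forms here, C6-H8, and two break, C10-C6 and N8-H8. Read as a chemist reads an arrow: H8 leaves nitrogen N8 and lands on carbon C6, and C6 lets go of C10. The second reaction is drawn as `[H]/N=[CH:9]\[CH2:4][CH:12](N)[CH2:2]O>>N[CH:12]=[CH2:4].[H]/N=[CH:9]/[CH2:2]O`. Here too one bond forms, C2-C9, and two break, C12-C2 and C4-C9. Carbon C2, with its hydroxyl group, leaves C12 and lands on C9, and C9 lets go of C4. C12-C4 rises to a double bond. The reacting atoms C2, C9, C4 and C12 form a ring of four atoms at the transition state.

Now the molecules themselves. Take the reactant of the first reaction, `C[CH:10]([O:3][NH2:8])[C:6](N)=O`. Its central carbon is C10, which bears a methyl group, one hydrogen, the amide carbon C6 and the oxygen O3. C6 carries the carbonyl oxygen and an amino group, a plain primary amide. O3 is bonded straight to nitrogen N8, an aminooxy group, and N8 carries its hydrogens, H8 among them. On the product side stands `N[CH:6]=O`, which is formamide: the amide group of the reactant, with the former H8 on C6 in the place where C10 used to be. Next to it stands `[H]/[N:8]=[O+:3]/[CH-:10]C`. The chain C10, O3, N8 is still joined up in this fragment, and the methyl group is still on C10. As drawn, the fragment has a double bond between N8 and O3, a formal plus charge on O3 and a formal minus charge on C10. N8 keeps one hydrogen. New at the end are a hydrogen on the amide carbon and a pair of formal charges.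

The reactant of the second reaction is `[H]/N=[CH:9]\[CH2:4][CH:12](N)[CH2:2]O`. It is an open chain with an imine at one end: C9 carries the doubly bonded nitrogen, and it is bonded to the methylene carbon C4. C4 is bonded to C12, which bears an amino group and one hydrogen. C12 also holds C2, a methylene carbon with a hydroxyl group on it. The product side shows `N[CH:12]=[CH2:4]`, which is vinylamine: C12 with its amino group, double-bonded to C4. Beside it stands `[H]/N=[CH:9]/[CH2:2]O`, where the imine carbon C9 is bonded to C2 and the hydroxyl group has come along. Every hydrogen stays on the atom that bears it in the reactant, on the carbons, the amino group, the hydroxyl group and the imine nitrogen alike. No drawn structure here has a formal charge. New at the end are a carbon-carbon double bond and a carbon-carbon bond between the imine carbon and the hydroxyl-bearing carbon.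

Where do the two reactions meet? In each drawing a carbon-carbon bond breaks and a new bond to a carbon forms, and no drawn molecule holds a ring. The atom that changes partner is a hydrogen in the first reaction and a carbon with its hydroxyl group in the second reaction. Comparing the drawings, one or more of the bonds that form or break in the first reaction end at a hydrogen atom, in the second reaction none does; both start from one molecule and end as more than one; the two are paired because their electronic barriers lie within 5.0 kcal/mol, their heavy atoms within three, they share no molecule and are not of one class. A carbonyl group stays intact from start to end in the first reaction's drawing, and an imine group does in the second reaction's drawing.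

The level is ωB97M-V/def2-TZVP on geometries from B3LYP-D3(BJ)/def2-SVP in the gas phase throughout; each barrier is counted from the minimum at the reactant end of the path. Temperature 298.15 K; zero-point and thermal terms from a frequency calculation at B3LYP-D3(BJ)/def2-SVP. From electronic energy to free energy, the first reaction's barrier in kcal/mol reads 76.1 (electronic energy), 71.6 (zero-point energy added), 71.4 (enthalpy), 72.0 (free energy, harmonic, 1 atm), 71.7 (free energy, low modes after Grimme, 1 M). From electronic energy to free energy, the second reaction's barrier in kcal/mol reads 79.3 (electronic energy), 76.0 (zero-point energy added), 75.6 (enthalpy), 76.5 (free energy, harmonic, 1 atm), 76.5 (free energy, low modes after Grimme, 1 M). From 1 atm to 1 M neither free-energy barrier moves: in each reaction one species becomes one saddle point. The low modes' treatment after Grimme moves the first reaction's barrier by about -0.4 and the second's by about 0.0 kcal/mol in the last step, apart from the standard state.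

In electronic energy the second reaction's barrier is the higher by 3.2 kcal/mol, in free energy (low modes after Grimme, 1 M) by 4.8 kcal/mol: the gap has grown by 1.6 kcal/mol. Step by step, the first reaction's barrier less the second's changes by -1.2 with zero-point energy, by +0.2 on the way to enthalpy, by -0.3 on the way to free energy and by -0.3 kcal/mol in the last step; a plus raises the first reaction's barrier against the second's. The largest of the four parts is that of zero-point energy; that step leads in 81 of every 100 pairs of this kind (a hydrogen at the changing bonds in one reaction alone; both from one molecule to more than one) chosen as this one is, computed alike, in which one step leads at all. With zero-point energy the first reaction's barrier changes by -4.5 and the second reaction's by -3.3 kcal/mol: the lower step is the first reaction's.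

In the drawing N8-H8 sits at the open end of the reactant, on the nitrogen bonded to O3. As drawn, the first reaction starts with eight bonds to hydrogen, the second with ten. The first reaction has eight modes above 2,500 cm-1 in the reactant and seven at the saddle point; the second has ten and ten; in both the first count equals the number of bonds to hydrogen atoms; the first reaction has one such mode fewer at its saddle point and one bond to hydrogen that breaks, N8-H8; the second reaction has none fewer and none that breaks. Of the two zero-point steps the modes above 2,500 cm-1 give -5.1 in the first reaction and -1.3 kcal/mol in the second, the lower in the first reaction; all other modes together give +0.6 in the first and -2.0 kcal/mol in the second. In this pair, as in 82 of 100 of its kind, the lower zero-point step is that of the reaction with a hydrogen among the atoms whose bonds form or break; here every pair of the kind is counted, whichever step leads, and only the two zero-point steps are compared. The modes above 2,500 cm-1 are the stretches of the bonds to hydrogen; in the first reaction the hydrogen whose bond breaks has no such stretch at the saddle point, and that stretch's zero-point energy comes off the barrier; of the gap of 3.8 kcal/mol that the modes above 2,500 cm-1 put between the two zero-point steps, all other modes together close 2.6 kcal/mol again.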